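`C/[N+:4]([CH2-:8])=[CH:3]/C#N.FC(F)(F)[C:2]#[CH:5]>>C[N:4]1[CH2:8][C:2](C(F)(F)F)=[CH:5][C@H:3]1C#N`

`C/[N+:4]([CH2-:8])=[CH:3]/C#N.C[C:2]#[CH:5]>>C[N:4]1[CH2:8][C:2](C)=[CH:5][C@@H:3]1C#N`

Taken from left to right as drawn, the one reaction is a 1,3-dipolar cycloaddition of an azomethine ylide to an alkyne and so is the other.

The trifluoromethyl member and the methyl member differ in one group, the one on C2: the trifluoromethyl member has a trifluoromethyl group there, the methyl member a methyl group. On the left-hand side of each stand two molecules. One, in both members, is the azomethine ylide: N4 carries a positive charge, a methyl group and a double bond to C3, which holds the cyano group, and N4 is also bonded to C8, a methylene end with a negative charge. The other is a terminal alkyne, with the triple bond C5-C2, a hydrogen on C5 and the varied group on C2. On the right-hand side of each stands one neutral molecule, a five-membered ring of one nitrogen and four carbons. Two bonds are new there: C3-C5 and C8-C2 close the ring through N4. No bond is gone outright; C5-C2 is a double bond as drawn, and the double bond from the nitrogen to the carbon bearing the cyano group is a single bond. The varied group sits directly on C2, an atom whose bonds change, on both sides of each reaction; on the right-hand side, C2 is bonded to C8 and C5 in the ring.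

What is compared throughout is the electronic reaction energy in the gas phase; which member has the lower, that is the more negative, reaction energy is said only for differences above 1.0 kcal/mol; right-hand side less left-hand side, taken between the separate, relaxed molecules of the two sides: that is either member's reaction energy; the same structures, those optimised at B3LYP-D3(BJ)/def2-SVP, are used at both levels.

For the reaction energy at B3LYP-D3(BJ)/def2-SVP the calculation returns -79.1 kcal/mol for the trifluoromethyl member and -72.2 kcal/mol for the methyl member: the trifluoromethyl member is lower in reaction energy by 6.9 kcal/mol.

At ωB97M-V/def2-TZVP, -82.5 kcal/mol is computed as the reaction energy of the trifluoromethyl member, -75.9 kcal/mol as that of the methyl member: the trifluoromethyl member is lower in reaction energy by 6.6 kcal/mol.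

The difference, the methyl member's reaction energy less the trifluoromethyl member's, is itself a reaction energy: that of a formal exchange, the methyl member's reaction run forwards and the trifluoromethyl member's run backwards.

The trifluoromethyl member's reaction energy shifts by -3.4 kcal/mol between B3LYP-D3(BJ)/def2-SVP and ωB97M-V/def2-TZVP; the methyl member's shifts by -3.7 kcal/mol; the difference between the two changes by 0.3 kcal/mol, from +6.9 kcal/mol to +6.6 kcal/mol.

The count for this class covers 545 pairs built from 374 reactions: 0.8 kcal/mol is the median size of a difference's change, 3.6 kcal/mol that of a reaction energy's shift; in eight pairs out of ten the change is 1.9 kcal/mol or less; a lower member can be named at B3LYP-D3(BJ)/def2-SVP in 468 pairs: at ωB97M-V/def2-TZVP the same member is lower in 447, the other in none, and the call is too close in 21; this pair was itself counted.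

Looking ahead to the next pair of this class, the difference at B3LYP-D3(BJ)/def2-SVP serves as the estimate at ωB97M-V/def2-TZVP, to within 1.9 kcal/mol eight times out of ten; the ranking is kept in 447 of 468 ranked pairs; for a single reaction energy the median shift is 3.6 kcal/mol, two times the difference's 0.8 kcal/mol or more; the accuracy of either level is not what these counts test.

This pair's own difference changes by 0.3 kcal/mol between the two settings, within the rule's 1.9 kcal/mol; the trifluoromethyl member stays the lower member, at B3LYP-D3(BJ)/def2-SVP and at ωB97M-V/def2-TZVP.

How often such an estimate holds was counted on some computed cases of the class; for further cases it may hold less often.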